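`CCC[C@H:3]1[CH2:4][C:6](=O)[O:2]1>>CCC[CH:3]=[CH2:4].O=[C:6]=[O:2]`

`O=[C:6]1[CH2:4][C@@H:3](c2ccccn2)[O:2]1>>O=[C:6]=[O:2].c1ccc([CH:3]=[CH2:4])nc1`

Read from left to right, both reactions drawn here are of one class: each is a loss of carbon dioxide from a beta-lactone ([2+2] cycloreversion to an alkene).

The propyl member and the 2-pyridyl member differ in one place, the group on C3. In the propyl member that group is a straight chain of three carbons; in the 2-pyridyl member it is a pyridine ring, joined to C3 through the ring carbon next to its nitrogen. The rest of the two starting molecules is identical. Each is a cyclic ester whose four-membered ring holds three carbons and one oxygen. Going round the ring, C3 is bonded to C4, a methylene carbon; C4 to C6, the carbonyl carbon; C6 to O2; and O2 back to C3. In both reactions two ring bonds break, C4-C6 and C3-O2. C4-C3 rises to a double bond, and O2-C6 rises to a double bond. The changed group stands directly on C3, a reacting atom, which is an end of both C3-O2 and C4-C3. One product is carbon dioxide, built from C6, O2 and the carbonyl oxygen. The other is an alkene with C3 and C4 as its double-bonded carbons, still carrying the group on C3: a pentene from the propyl member, a vinylpyridine from the 2-pyridyl member.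

Two barriers that lie 1.0 kcal/mol or less apart count as too close to call; all barriers here come from one level, B3LYP-D3(BJ)/def2-SVP, in the gas phase; for either member a barrier is the height above the reactant at its lowest located minimum; no structure is optimised anew for the other kind of energy: geometries and harmonic frequencies are those of B3LYP-D3(BJ)/def2-SVP; 298.15 K and 1 atm, ideal gas, are the conditions of the free energies.

In electronic energy one finds a barrier of 36.0 kcal/mol for the propyl member and of 34.4 kcal/mol for the 2-pyridyl member; the 2-pyridyl member's is the lower by 1.6 kcal/mol.

In free energy the barrier is 32.6 kcal/mol for the propyl member and 31.7 kcal/mol for the 2-pyridyl member; with 0.9 kcal/mol between the two, the barriers are too close to call.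

From electronic energy to free energy the propyl member's barrier moves by -3.4 kcal/mol and the 2-pyridyl member's by -2.7 kcal/mol; the gap between the two, counted as the 2-pyridyl member's barrier less the propyl member's, changes from -1.6 kcal/mol to -0.9 kcal/mol, by 0.7 kcal/mol.

Across 196 counted pairs of 106 reactions in this class, barriers move by 3.1 kcal/mol in the median, gaps by 0.3 kcal/mol, each taken without its sign; in eight of ten pairs the gap moves by 0.7 kcal/mol at most; among the 151 pairs with a called gap in electronic energy the order is the same in free energy for 142, the other way round for none and too close to call for 9; this pair is one of those counted.

With a further pair of the class in view, carry the gap over from electronic energy to free energy unchanged and allow 0.7 kcal/mol, which covers eight cases of ten; against a gap's 0.3 kcal/mol, a barrier's own median move is 3.1 kcal/mol: twice as much or more; none of these numbers says how accurate the harmonic treatment is.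

With 0.7 kcal/mol, the move of this pair's gap lies within the allowance of 0.7 kcal/mol; and the order that is called in electronic energy cannot be called in free energy.

How often such an estimate holds was counted on some computed cases of the class; for further cases it may hold less often.

Outside that comparison, on the same geometries, the more reliable ωB97M-V/def2-TZVP gives electronic barriers of 40.5 kcal/mol for the propyl member and 41.6 kcal/mol for the 2-pyridyl member. By those values the propyl member has the lower barrier, the reverse of the order found above. In free energy, by the same corrections as above, they become 37.1 kcal/mol for the propyl member and 38.9 kcal/mol for the 2-pyridyl member, so there the propyl member has the lower barrier.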